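Let us put the reactant on the board, `C=[C:3]1C[CH:7]1[NH:1][N:5]=[O:6]`, and just read it. We have a three-membered carbon ring. One ring carbon, C3, carries an exocyclic methylene group. Another ring carbon, C7, carries the nitrogen N1, which bears a hydrogen and is joined to N5, and N5 is double-bonded to the oxygen O6. Between C3 and C7 on the other side sits a plain ring methylene.

Now the product, `C=[C:3]1C[CH-:7][NH+:1]=[N:5][O:6]1`. The ring has six members, the exocyclic methylene is still on C3, and the drawing puts a formal negative charge on C7 and a formal positive charge on N1. Comparing the two drawings, C3-O6 forms and C7-C3 breaks. Between N1 and N5 the drawing now shows a double bond, and between N5 and O6 a single one.

What would one say from the drawings alone? The forecaster reasoned that the lone pair on N1 pushes toward N5 and makes O6 nucleophilic, and that the electrons of the breaking ring bond stay on C7. It thought that O6 has an awkward target in a trigonal carbon. The forecaster argued that separated charges are poorly accommodated in the absence of a solvent, so the product should lie well above the reactant. From this it expected a demanding climb and a late transition state. As for the sequence, the forecaster pictured the small ring opening at C7-C3 first, and the oxygen was expected to close onto C3 only afterwards. The path would then run in two stages over a single transition state.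

Now we walk the computed path, and we fix our conventions: energies are given in electronic energy at B3LYP-D3(BJ)/def2-SVP in the gas phase, unless something else is named, and a barrier is counted from the minimum at the reactant end of the path. We also need to agree on terms, namely that charges are IAO charges and bond orders are Wiberg bond orders in the IAO basis.

The place to look is the top, where we want to know where O6 stands relative to C3 and what remains of the ring bond. The calculation finds that at 51% of the stretch of the path in which the bonds change the electronic energy at B3LYP-D3(BJ)/def2-SVP in the gas phase is 35.1 kcal/mol above the minimum at the reactant end of the path, with C3-O6 at 1.63 Å (bond order 0.65), C7-C3 at 1.72 Å (0.62). That height is the path's own barrier, a barrier in electronic energy above the minimum at the reactant end of the path at B3LYP-D3(BJ)/def2-SVP in the gas phase that comes to 35.1 kcal/mol. A second treatment on the same geometries yields a barrier in electronic energy above the minimum at the reactant end of the path at ωB97M-V/def2-TZVP//B3LYP-D3(BJ)/def2-SVP in the gas phase that comes to 38.1 kcal/mol. On the height, then, the blind forecast of 40.0 kcal/mol for the barrier in electronic energy above the minimum at the reactant end of the path at B3LYP-D3(BJ)/def2-SVP in the gas phase came out 4.9 kcal/mol too high.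

Where does this summit lie among the bond changes? The blind forecast that the transition state would be late does not hold: judged by how far the bond changes have come, the transition state is central.

Which of the two bonds moves first? We can mark each one at its midpoint: C3-O6 reaches half of its change at 43% of the stretch of the path in which the bonds change, and C7-C3 reaches half of its change at 60% of that stretch. Regarding the sequence, the blind forecast that C7-C3 would change before C3-O6 along the path does not hold: along the path C3-O6 changes before C7-C3.

How is the path shaped as a whole? The forecast that the path would run in two stages does not hold: the path runs in one stage.

What is left is the far end of the stretch, where we look at the same two contacts once again in the six-membered ring: at 100% of the stretch of the path in which the bonds change the electronic energy at B3LYP-D3(BJ)/def2-SVP in the gas phase is 8.0 kcal/mol above the minimum at the reactant end of the path, with C3-O6 at 1.39 Å (bond order 1.00), C7-C3 at 2.16 Å (0.09).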